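Start with what you can read off the drawing. In `C/[N+:1]([CH2-:6])=[CH:4]/C`, N1 carries a methyl group and stands between two carbons. C6 is a bare methylene end, while C4 carries a methyl group and a hydrogen. N1 has a double bond to C4. Now the partner, `C1COC(C[C:3]#[CH:5])O1`. Here C3 and C5 are the two ends of a triple bond. C5 bears a hydrogen alone, whereas C3 carries a methylene link to a five-membered ring with two oxygens, an acetal. Each partner brings one substituted and one unsubstituted reacting carbon.

In how many ways can these ends meet? In two. On the substituted carbon at substituted carbon path, drawn as `C/[N+:1]([CH2-:6])=[CH:4]/C.C1COC(C[C:3]#[CH:5])O1>>C[N:1]1[CH2:6][CH:5]=[C:3](CC2OCCO2)[C@H:4]1C`, C4-C3 forms and C6-C5 forms. On the substituted carbon at unsubstituted carbon path, drawn as `C/[N+:1]([CH2-:6])=[CH:4]/C.C1COC(C[C:3]#[CH:5])O1>>C[N:1]1[CH2:6][C:3](CC2OCCO2)=[CH:5][C@@H:4]1C`, C4-C5 forms and C6-C3 forms. Either way the drawn product has a new five-membered ring holding N1, C3, C4, C5 and C6. C4-N1 drops to a single bond, and C3-C5 drops to a double bond. The products are `C[C@@H]1C(CC2OCCO2)=CCN1C` and `C[C@H]1C=C(CC2OCCO2)CN1C`.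

Which pairing should come with the lower barrier? The forecaster reasoned that joining C4 to C3 would bring the methyl group and the acetal chain onto one forming bond. It reasoned that the other pairing would keep each substituent opposite an unsubstituted partner. The forecaster thought that the methyl group would enlarge the filled-orbital coefficient at C4, which is probably mistaken, as a donor there tends to leave the larger coefficient at C6. It expected the chain on the alkyne to shrink the empty-orbital coefficient at C3 and to leave the larger one at C5. On the forecaster's premises, the best overlap would then be C4 with C5. The forecaster expected that the substituted carbon at unsubstituted carbon path would have the lower barrier.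

The level is ωB97M-V/def2-TZVP//B3LYP-D3(BJ)/def2-SVP in the gas phase, the energies are given in electronic energy and a barrier is counted from the separated molecules, unless something else is named. Now the two barriers. The blind forecast that the substituted carbon at unsubstituted carbon path would have the lower barrier does not hold: the barrier in electronic energy above the separated molecules at ωB97M-V/def2-TZVP//B3LYP-D3(BJ)/def2-SVP in the gas phase on the substituted carbon at substituted carbon path, 2.4 kcal/mol, and that on the substituted carbon at unsubstituted carbon path, 2.9 kcal/mol, are about the same. How far apart do they stand? The barrier in electronic energy above the separated molecules at ωB97M-V/def2-TZVP//B3LYP-D3(BJ)/def2-SVP in the gas phase of the substituted carbon at unsubstituted carbon path and that of the substituted carbon at substituted carbon path lie 0.5 kcal/mol apart, which counts as about the same. Where does that leave the pair? The substituted carbon at substituted carbon path and the substituted carbon at unsubstituted carbon path lie too close to name a winner.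

Next, walk up to the transition states themselves. By bond order is meant the Wiberg bond order in the IAO basis, by charge the IAO charge, at B3LYP-D3(BJ)/def2-SVP. How far along are you at that point? The transition state is early in both paths. Take the forming bonds of each path in turn. At the transition state of the substituted carbon at substituted carbon path, C6-C5 and C4-C3 are about equally far along. Now the other pair of bonds. At the transition state of the substituted carbon at unsubstituted carbon path, C4-C5 and C6-C3 are about equally far along. Set side by side, the two paths are about the same in the mean share of their change in bond order that the two forming bonds have made and the synchronicity, all at the transition state.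

Where, then, do the two transition states differ? Look at the two carbons flanking N1. Take the carbon with the methyl group, C4. The charge on C4 at the transition state of the substituted carbon at substituted carbon path, -0.14 e, is more negative than that at the transition state of the substituted carbon at unsubstituted carbon path, -0.11 e. Then the bare methylene end, C6. The charge on C6 at the transition state of the substituted carbon at unsubstituted carbon path, -0.34 e, is more negative than that at the transition state of the substituted carbon at substituted carbon path, -0.30 e.

What about the two products, set against the starting pair? The reaction energy in electronic energy between the separate, relaxed molecules of the two sides at ωB97M-V/def2-TZVP//B3LYP-D3(BJ)/def2-SVP in the gas phase on the substituted carbon at substituted carbon path, -86.1 kcal/mol, and that on the substituted carbon at unsubstituted carbon path, -86.6 kcal/mol, are about the same. One further pair of barriers is left for you to compare. The barrier in electronic energy above the separated molecules at B3LYP-D3(BJ)/def2-SVP in the gas phase on the substituted carbon at substituted carbon path, -1.0 kcal/mol, and that on the substituted carbon at unsubstituted carbon path, -0.4 kcal/mol, are about the same.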